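Here is the step as we draw it: `[CH:3]#[N+:7][CH2-:6].c1cc([C:5]#[CH:9])co1>>c1cc([C:5]2=[CH:9][CH2:6][N:7]=[CH:3]2)co1`. Let us look at what sits on the reacting atoms. C5 carries the furan ring, joined through a ring carbon, and C9 carries one hydrogen. In the other molecule, C3 carries one hydrogen, C6 is a methylene end with two hydrogens, and N7 stands between them. N7 has the formal positive charge and C6 the formal negative charge. As drawn, from left to right, this step is a 1,3-dipolar cycloaddition of a nitrile ylide to an alkyne. C3-C5 forms, C6-C9 forms, and the new ring holds C3, C5, C9, C6 and N7.

Now a question that sounds simple: how high is the barrier of this step? We have one saddle point, and several numbers carry that name. Which kind of energy are we quoting? What happens to the number as we pass from one kind to the next? And what happens when the same structures go to another level of theory?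

One convention before any energy: the setting, unless another is named: electronic energy, ωB97M-V/def2-TZVP//B3LYP-D3(BJ)/def2-SVP, the gas phase; a barrier is measured from the separated molecules. We begin with the bare electronic energy, where the calculation gives a barrier of 9.6 kcal/mol in electronic energy above the separated molecules at ωB97M-V/def2-TZVP//B3LYP-D3(BJ)/def2-SVP in the gas phase.

Zero-point energy is the vibrational energy that a molecule keeps even in its lowest vibrational state. With zero-point energy included, we arrive at a barrier of 10.5 kcal/mol in electronic energy with zero-point energy above the separated molecules at ωB97M-V/def2-TZVP//B3LYP-D3(BJ)/def2-SVP in the gas phase. Enthalpy comes next, and there the saddle point has a barrier of 10.1 kcal/mol in enthalpy above the separated molecules at ωB97M-V/def2-TZVP//B3LYP-D3(BJ)/def2-SVP in the gas phase. Turning to free energy, we take the harmonic treatment and write down a barrier of 21.5 kcal/mol in free energy (harmonic, 1 atm) above the separated molecules at ωB97M-V/def2-TZVP//B3LYP-D3(BJ)/def2-SVP in the gas phase. Changing the standard state leads to a barrier of 19.6 kcal/mol in free energy (harmonic, 1 M) above the separated molecules at ωB97M-V/def2-TZVP//B3LYP-D3(BJ)/def2-SVP in the gas phase. Now the low modes: the treatment after Grimme brings us to a barrier of 22.2 kcal/mol in free energy (low modes after Grimme, 1 atm) above the separated molecules at ωB97M-V/def2-TZVP//B3LYP-D3(BJ)/def2-SVP in the gas phase. Keeping that treatment and changing the standard state, we reach a barrier of 20.3 kcal/mol in free energy (low modes after Grimme, 1 M) above the separated molecules at ωB97M-V/def2-TZVP//B3LYP-D3(BJ)/def2-SVP in the gas phase.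

Now we hold the geometries still and change the level. One set of structures, the saddle point and the minima on both sides as optimised at B3LYP-D3(BJ)/def2-SVP, gives a barrier in electronic energy above the separated molecules in the gas phase of 7.4 kcal/mol at B3LYP-D3(BJ)/def2-SVP, 8.8 kcal/mol at B3LYP-D3(BJ)/def2-TZVP, 6.4 kcal/mol at PBE0-D3(BJ)/def2-SVP, 9.6 kcal/mol at ωB97X-D/def2-SVP and 9.6 kcal/mol at ωB97M-V/def2-TZVP. Let us take the shifts one at a time. Staying with the same functional, from B3LYP-D3(BJ)/def2-SVP to B3LYP-D3(BJ)/def2-TZVP//B3LYP-D3(BJ)/def2-SVP the barrier, counted from the separated molecules, rises by 1.4 kcal/mol; both barriers are in electronic energy in the gas phase. With a second functional, from B3LYP-D3(BJ)/def2-SVP to PBE0-D3(BJ)/def2-SVP//B3LYP-D3(BJ)/def2-SVP the barrier, counted from the separated molecules, moves by 1.0 kcal/mol, which counts as about the same; both barriers are in electronic energy in the gas phase. With a third functional, from B3LYP-D3(BJ)/def2-SVP to ωB97X-D/def2-SVP//B3LYP-D3(BJ)/def2-SVP the barrier, counted from the separated molecules, rises by 2.2 kcal/mol; both barriers are in electronic energy in the gas phase.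

Where does the step lead? The step shows a reaction energy in electronic energy between the minima at the two ends of the path at ωB97M-V/def2-TZVP//B3LYP-D3(BJ)/def2-SVP in the gas phase that comes to -90.3 kcal/mol. It also shows a reaction energy in electronic energy between the minima at the two ends of the path at B3LYP-D3(BJ)/def2-SVP in the gas phase that comes to -86.4 kcal/mol.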